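We put the reaction on the whiteboard as drawn: `Br[c:2]1[cH:3][cH:1]o[cH:8]1.C[N:5]=[O:7]>>C[N:5]1[C@H:8]2O[C@H:1]([CH:3]=[C:2]2Br)[O:7]1`. Of the nitrogen and the oxygen of the nitroso group, and the two ring carbons beside the furan oxygen, whose charge changes most on the way to the transition state?

A bromofuran meets a nitroso compound that carries a methyl group on nitrogen. Two bonds form, C8-N5 and C1-O7, and the product is a bicycle bridged by the old furan oxygen. To name the molecules, partner A is `Br[c:2]1[cH:3][cH:1]o[cH:8]1`, which bears C1, C2, C3 and C8, and partner B is `C[N:5]=[O:7]`, which bears N5 and O7. In the calculation the reactant end of the path is one complex in which the two partners lie side by side.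

In e, and in the order reactant end of the path, transition state, product end, the labelled atoms bear these IAO charges, at B3LYP-D3(BJ)/def2-SVP: C8 0.02, 0.14, 0.16; C2 -0.13, -0.13, -0.11; C3 -0.21, -0.19, -0.19; C1 0.04, 0.15, 0.26; N5 0.08, 0.01, -0.09; O7 -0.25, -0.39, -0.33. O7 is the terminal oxygen of the nitroso group, joined as drawn to N5 alone, and among the labelled atoms O7 has become more negative by 0.14 e on the way to the transition state, more than any other. C8 and C1 are the two furan carbons next to the ring oxygen, C8 being the one beside the carbon that bears bromine, and among the labelled atoms C8 and C1 have become more positive on the way to the transition state, by 0.12 e and 0.11 e, more than any other. For the furan ring with its bromine counted whole, partner A as a whole bears a net charge of +0.26 e at the transition state: it has given up that much negative charge to the other partner.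

Again reactant end, transition state, product end of the path: the Wiberg orders (IAO basis, at B3LYP-D3(BJ)/def2-SVP) of the bonds that change: C8-N5 0.02, 0.72, 0.94; C1-O7 0.01, 0.35, 0.92; C2-C3 1.25, 1.48, 1.82; C8-C2 1.57, 1.08, 0.96; C3-C1 1.62, 1.33, 0.97; N5-O7 1.90, 1.30, 0.95. C8-N5 joins the nitroso nitrogen to the furan carbon beside the brominated carbon, while C1-O7 joins the nitroso oxygen to the furan carbon on the unsubstituted side; at the transition state C8-N5, which forms, has gone through 76% of its change in bond order, the most among the bonds that form or break, and C1-O7, which forms, through 38%, the least. Reactant end of the path, transition state, product end: in that order, the sum of the Wiberg orders of the changing bonds that end at one atom: O7 (C1-O7 and N5-O7): 1.91, 1.65, 1.87, the transition state's the lowest of the three; C8 (C8-N5 and C8-C2): 1.59, 1.80, 1.90, the transition state's neither the lowest nor the highest of the three by as much as 0.10; C1 (C1-O7 and C3-C1): 1.63, 1.68, 1.89, the transition state's neither the lowest nor the highest of the three by as much as 0.10. For the endo ring of six reacting atoms, we write down a barrier in electronic energy above the separated molecules at ωB97M-V/def2-TZVP//B3LYP-D3(BJ)/def2-SVP in the gas phase that comes to 18.5 kcal/mol.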